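The bonds to make in `COC(=O)C[N:6]=[N+:7]=[N-:3].c1coc(C[C:4]#[CH:9])n1>>COC(=O)C[n:6]1[n:7][n:3][cH:9][c:4]1Cc1ncco1` are N6-C4 and N3-C9, and no bond breaks as drawn. As drawn, from left to right, this step is a 1,3-dipolar cycloaddition of an azide to an alkyne. N6 is the azide nitrogen that carries the methylene next to the ester group. C4 is the alkyne carbon that carries the methylene leading to the ring with oxygen and nitrogen, and C9 is the alkyne carbon that bears hydrogen. The triple bond C4-C9 and the azide link N7-N3 both end up inside the new five-membered ring of the product.

How high is the barrier to this ring closure, and how far does that number differ from level to level? The saddle point and the minima on both sides were optimised at B3LYP-D3(BJ)/def2-SVP, and every other level is a single point on those structures. For the energies, what follows is electronic energy at B3LYP-D3(BJ)/def2-SVP in the gas phase, with each barrier counted from the separated molecules, wherever nothing else is named. The level of the geometry gives a barrier of 7.8 kcal/mol above the separated molecules, in electronic energy at B3LYP-D3(BJ)/def2-SVP in the gas phase. A single point with the same basis set gives a barrier of 18.0 kcal/mol above the separated molecules, in electronic energy at B3LYP/def2-SVP//B3LYP-D3(BJ)/def2-SVP in the gas phase. The next single point gives a barrier of 12.1 kcal/mol above the separated molecules, in electronic energy at M06-2X/6-31G(d)//B3LYP-D3(BJ)/def2-SVP in the gas phase. The last two levels share one functional and differ in basis set. One of them gives a barrier of 14.6 kcal/mol above the separated molecules, in electronic energy at ωB97X-D/6-311+G(d,p)//B3LYP-D3(BJ)/def2-SVP in the gas phase, and the other gives a barrier of 17.5 kcal/mol above the separated molecules, in electronic energy at ωB97X-D/def2-TZVP//B3LYP-D3(BJ)/def2-SVP in the gas phase.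

What about the product side of the step? The level of the geometry gives a reaction energy that comes to -80.3 kcal/mol between the separate, relaxed molecules of the two sides, in electronic energy at B3LYP-D3(BJ)/def2-SVP in the gas phase. The single points, in the same order, open with a reaction energy that comes to -72.8 kcal/mol between the separate, relaxed molecules of the two sides, in electronic energy at B3LYP/def2-SVP//B3LYP-D3(BJ)/def2-SVP in the gas phase, and then comes a reaction energy that comes to -83.5 kcal/mol between the separate, relaxed molecules of the two sides, in electronic energy at M06-2X/6-31G(d)//B3LYP-D3(BJ)/def2-SVP in the gas phase. The pair that shares one functional gives a reaction energy that comes to -80.0 kcal/mol between the separate, relaxed molecules of the two sides, in electronic energy at ωB97X-D/6-311+G(d,p)//B3LYP-D3(BJ)/def2-SVP in the gas phase and a reaction energy that comes to -77.6 kcal/mol between the separate, relaxed molecules of the two sides, in electronic energy at ωB97X-D/def2-TZVP//B3LYP-D3(BJ)/def2-SVP in the gas phase.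

Back to the barrier: how large is the gap between each single point and the level of the geometry? Taking the levels in the same order, from B3LYP-D3(BJ)/def2-SVP to B3LYP/def2-SVP//B3LYP-D3(BJ)/def2-SVP the barrier, counted from the separated molecules, rises by 10.2 kcal/mol; both barriers are in electronic energy in the gas phase. Next, from B3LYP-D3(BJ)/def2-SVP to M06-2X/6-31G(d)//B3LYP-D3(BJ)/def2-SVP the barrier, counted from the separated molecules, rises by 4.3 kcal/mol; both barriers are in electronic energy in the gas phase. For the third single point, from B3LYP-D3(BJ)/def2-SVP to ωB97X-D/6-311+G(d,p)//B3LYP-D3(BJ)/def2-SVP the barrier, counted from the separated molecules, rises by 6.8 kcal/mol; both barriers are in electronic energy in the gas phase. For the fourth, from B3LYP-D3(BJ)/def2-SVP to ωB97X-D/def2-TZVP//B3LYP-D3(BJ)/def2-SVP the barrier, counted from the separated molecules, rises by 9.7 kcal/mol; both barriers are in electronic energy in the gas phase.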